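A student asks: in `[C-:5]#[O+:7].C/N=[CH:2]\[N:4](C)O>>C/N=[CH:2]\[C:5](=[O:7])[N:4](C)O`, which bonds change, what barrier does the calculation give for that change, and what do I allow for on a next step of the same kind?

Start with the bonds: C5-C2 and N4-C5 have to be made, and N4-C2 has to be broken. A class here gathers steps in which the same bonds change; in this step a carbon-carbon bond forms, a carbon-nitrogen bond forms, a carbon-nitrogen bond breaks and a carbon-oxygen triple bond becomes a double bond; its fellow members are steps that start from two molecules, from a public data set, recomputed here. The sorting looks at the changing bonds and at which of them share an atom, at nothing beyond in the molecules; the members hold up to 10 non-hydrogen atoms.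

One molecule is carbon monoxide, with C5 and O7 joined by a triple bond, a formal negative charge on C5 and a formal positive charge on O7. The other molecule is an open chain of six non-hydrogen atoms. Its C2 bears one hydrogen, a double bond to a nitrogen that carries a methyl group, and a single bond to N4. N4 carries a methyl group and a hydroxyl group. C5-O7 drops to a double bond in the same step. At the saddle point, three of the four labelled atoms form a ring, and the other labelled atom lies outside it. The product has a new carbonyl group, C5 double-bonded to O7, and this carbon stands between C2 and N4 in the chain; the formal charges are gone.

The geometries come from B3LYP-D3(BJ)/def2-SVP; the barriers, electronic energies in the gas phase, count from the separated molecules. This step's barrier reads 58.5 kcal/mol at M06-2X/def2-TZVP and 60.0 kcal/mol at ωB97M-V/def2-TZVP, a move by +1.5 kcal/mol. For that change the class's median is +0.5 kcal/mol over 68 steps computed alike; eight of ten lie between -0.4 kcal/mol and +1.3 kcal/mol; this step lies over the upper end of that span. A small median move, +0.5 kcal/mol: the allowance is what to mind; what carries over to a next step computed alike is the barrier at M06-2X/def2-TZVP plus the class's median, with an allowance of 0.9 kcal/mol, as an estimate of the barrier at ωB97M-V/def2-TZVP: it held in eight of ten or more of these steps. This step's own two misses: 1.5 kcal/mol with nothing added, 1.0 kcal/mol with the median added (59.0 kcal/mol against 60.0 kcal/mol); the second is outside the allowance. The 68 steps counted include this step.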